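`c1ccc([C:9]#[N+:2][S-:6])cc1.CC(=O)OCC[C:1]#[CH:8]>>CC(=O)OCC[c:1]1[s:6][n:2][c:9](-c2ccccc2)[cH:8]1`

`c1ccc([C:9]#[N+:2][S-:6])cc1.FC(F)(F)OC[C:1]#[CH:8]>>FC(F)(F)OC[c:1]1[s:6][n:2][c:9](-c2ccccc2)[cH:8]1`

The two reactions drawn here belong to one class: read from left to right, each is a 1,3-dipolar cycloaddition of a nitrile sulfide to an alkyne.

The two structures differ at one place: the group on the methylene carbon bonded to alkyne atom C1 is acetoxymethyl in the acetoxymethyl member and trifluoromethoxy in the trifluoromethoxy member. The acetoxymethyl group is a methylene joined through oxygen to an acetyl group; the trifluoromethoxy group is an oxygen bound to a carbon that carries three fluorines. One methylene carbon lies between the changed group and C1, and the changed group holds none of the atoms at which a new bond forms.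

The nitrile sulfide is the same in both members: a phenyl ring on C9, a triple bond from C9 to N2, and S6 bonded to N2, with the formal positive charge on N2 and the formal negative charge on S6. Each alkyne is terminal: C8 carries the hydrogen and C1 carries the chain. In each reaction two bonds form, C9-C8 and S6-C1, and no bond is drawn as breaking. C9-N2 and C8-C1, each drawn as a triple bond in its reactant, stand as ring bonds in the product.

Each product has a five-membered ring of one sulfur, one nitrogen and three carbons. In that ring, S6 is bonded to N2 and C1, C9 carries the phenyl ring, C8 carries its hydrogen, and C1 carries the chain that ends in the changed group.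

One set of geometries, from B3LYP-D3(BJ)/def2-SVP, serves both levels; both members' barriers are counted from the separated molecules; the kind of energy and the medium stay the same throughout: electronic energy, in the gas phase; no lower barrier is named where the two lie within 1.0 kcal/mol.

The acetoxymethyl member's barrier stands at 17.0 kcal/mol and the trifluoromethoxy member's at 11.4 kcal/mol at B3LYP/def2-SVP; the gap is 5.6 kcal/mol, and the lower barrier is the trifluoromethoxy member's.

The barriers at B3LYP-D3(BJ)/def2-SVP are 5.4 kcal/mol for the acetoxymethyl member and 4.3 kcal/mol for the trifluoromethoxy member: the trifluoromethoxy member has the lower barrier, by 1.1 kcal/mol.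

The change from B3LYP/def2-SVP to B3LYP-D3(BJ)/def2-SVP moves the acetoxymethyl member's barrier by -11.6 kcal/mol and the trifluoromethoxy member's by -7.1 kcal/mol; the trifluoromethoxy member's barrier less the acetoxymethyl member's makes a gap of -5.6 kcal/mol before the change and of -1.1 kcal/mol after, a move of 4.5 kcal/mol.

Across 343 counted pairs of 273 reactions in this class, a gap moves by 0.3 kcal/mol in the median where a barrier moves by 7.8 kcal/mol (sizes alone), and by 0.9 kcal/mol or less in eight pairs of ten; the order that is called at B3LYP/def2-SVP, in 128 pairs, stands at B3LYP-D3(BJ)/def2-SVP in 87, is turned round in 10 and is too close to call in 31; this pair is one of those counted.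

For a further pair of this class, the gap at B3LYP-D3(BJ)/def2-SVP is estimated as the gap at B3LYP/def2-SVP, plus or minus 0.9 kcal/mol in eight cases of ten; a barrier by itself moves by 7.8 kcal/mol in the median, at least twice as far as a gap (0.3 kcal/mol); what is counted is what the change of level does to a pair's gap, not the error of either level.

Here the gap moves by 4.5 kcal/mol, which is beyond the allowance of 0.9 kcal/mol; the trifluoromethoxy member has the lower barrier at B3LYP/def2-SVP and at B3LYP-D3(BJ)/def2-SVP alike: the order holds.

How often such an estimate holds was counted on some computed cases of the class; for further cases it may hold less often.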